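How high is the barrier for this ring to move out of its resting shape? Start with the drawing: `Cn1c(-c2ccc(Cl)cc2)c(CC[C:2]([N:6]2[CH2:3][CH2:4][N:8]([CH:9](C)C)[CH2:1][CH2:5]2)=[O:7])c2cc(Cl)ccc21`.

What happens here is a piperazine ring moving out of its chair. Your question has a numerical answer, and we will reach it by walking along the structure first. The source of energies and coordinates is OrbMol v2 (a neural network potential). Now read the ring atom by atom: N6 is bonded to C3, C3 to C4, C4 to N8, N8 to C1, C1 to C5, and C5 back to N6. The nitrogens stand opposite each other, with methylene carbons between them on each side, and every ring atom belongs to the moving part.

N6 carries the carbonyl carbon C2, which holds O7 and makes this end of the ring an amide. From C2 a methylene chain leads away to an indole, which bears a chlorine on its benzene ring, a methyl group on its nitrogen and a chlorophenyl ring beside the chain. N8 carries an isopropyl group, joined through its central carbon C9.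

The drawing leaves several things open. Where does the isopropyl group sit at the start? What shape does the ring reach? What happens around N6 and along N6-C2 on the way? How deep is the pucker at each point?

The chair is the one in which C9 on N8 is equatorial. The two minima are a chair and a boat-like form. In the chair the total of the bond angles around N6 is about 355°, at the saddle point 360°, in the boat-like form about 360°. The departure from flat about N6-C2 measures about 0° in the transition state. The ring's puckering amplitude is 0.55 Å in the chair, 0.62 Å in the transition structure and 0.73 Å in the boat-like form.

Now back to your question. Counting starts at the starting minimum, in gas-phase electronic energy. To reach the saddle point, the chair crosses a barrier of 7.2 kcal/mol. The path began from one initial conformer. The step ends 5.1 kcal/mol above its start. The potential was built to copy ωB97M-V/def2-TZVPD. The energy account closes with 2.1 kcal/mol for the reverse step. Other ways out of this chair, and the other chair, were not computed.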